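We start from the reaction as drawn, `C=[C:1](O)[C:6](=C)/[C:8](N)=[N:5]/C>>C=[C:1](O)[N:5](C)[C:8](N)=[C:6]=C`. Of the bond that opens between the enol carbon and the neighbouring vinylidene carbon and the bond that closes between that enol carbon and the imine nitrogen, which has come furthest at the transition state?

We have an amidine with an amino group and an N-methyl imine, joined through a carbon with a methylene end to an enol carbon. The reactant is `C=[C:1](O)[C:6](=C)/[C:8](N)=[N:5]/C` and the product is `C=[C:1](O)[N:5](C)[C:8](N)=[C:6]=C`, an allene. C1-N5 forms, C1-C6 breaks, and the reacting atoms make a ring of four at the transition state.

In the order reactant end of the path, transition state, product end, the bonds that change have these Wiberg orders (IAO basis, at B3LYP-D3(BJ)/def2-SVP): C1-N5 0.00, 0.79, 1.08; C1-C6 1.02, 0.62, 0.01; C8-C6 1.01, 1.16, 1.69; C8-N5 1.67, 1.36, 1.04.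

For the two bonds at the migrating enol carbon C1, among the bonds that form or break the one furthest along at the transition state is C1-N5, which forms, at 73% of its change in bond order; the one least far along is C1-C6, which breaks, at 39%.

Over the bonds that form or break (C1-N5 and C1-C6), and not over those that only change their order, the synchronicity at the transition state comes to 0.70; at 1 all of them would have gone through the same share of their change in bond order.

Again reactant end, transition state, product end of the path: the labelled atoms' IAO charges, at B3LYP-D3(BJ)/def2-SVP, in e: C1 0.22, 0.32, 0.30; C6 -0.03, -0.18, -0.13; C8 0.27, 0.27, 0.17; N5 -0.34, -0.14, -0.19.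

C6 is the carbon that bears the methylene end and becomes the central carbon of the allene; among the labelled atoms C6 has become more negative by 0.15 e on the way to the transition state, more than any other.

N5 is the nitrogen with the methyl group, drawn as the imine nitrogen of the amidine, and on the way to the transition state N5 has become more positive by 0.20 e: the largest such shift among the labelled atoms.

Reactant end of the path, transition state, product end: in that order, the sum of the Wiberg orders of the changing bonds that end at one atom: C6 (C1-C6 and C8-C6): 2.03, 1.78, 1.70, the transition state's neither the lowest nor the highest of the three by as much as 0.10; N5 (C1-N5 and C8-N5): 1.67, 2.15, 2.12, the transition state's neither the lowest nor the highest of the three by as much as 0.10.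

For this shift of the enol carbon from C6 to N5 the calculation gives a barrier of 74.6 kcal/mol in electronic energy above the minimum at the reactant end of the path at ωB97M-V/def2-TZVP//B3LYP-D3(BJ)/def2-SVP in the gas phase.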